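In this case the forecaster could see the structures, the bonds that change, the level and the medium; it could see no number of the calculation. The reaction before it was `CC(=O)O/[CH:5]=[CH:7]/[CH:6]=[CH2:8].Clc1ccccc1[CH:4]=[O:1]>>CC(=O)O[C@H:5]1[CH:7]=[CH:6][CH2:8][O:1][C@H:4]1c1ccccc1Cl`. As drawn, from left to right, this step is a hetero-Diels-Alder reaction of a diene with a heterodienophile. Partner A is `[CH2:8]=[CH:6]/[CH:7]=[CH:5]/OC(C)=O`, which bears C5, C6, C7 and C8, and partner B is `[O:1]=[CH:4]c1ccccc1Cl`, which bears O1 and C4. The chain of partner A runs C5, C7, C6, C8, with the ester oxygen on C5 and a methylene end at C8. In partner B, C4 is the aldehyde carbon, double-bonded to O1 and attached to a benzene ring that bears chlorine at the ortho position. As drawn, C5-C4 and C8-O1 form, and a ring of six atoms closes. C7-C6 rises to a double bond, while C5-C7, C6-C8 and C4-O1 each drops to a single bond.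

The forecaster reasoned that the ester oxygen would raise the occupied frontier orbital of the diene. It expected the empty orbital of the aldehyde to be localized heavily on C4. The forecaster thought that the ortho chlorine would make the aldehyde still more electrophilic. It concluded that C5-C4 should be well advanced at the transition state and that C8-O1 should lag behind. The forecaster argued that a simple diene and a neutral aldehyde would be a moderate match in the absence of a Lewis acid. The ester group and the chlorine should each help somewhat, and the forecaster assumed that the electronic barrier would stay substantial. It reasoned that the transition state would sit roughly midway overall, and that this would make it central.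

The calculation locates a saddle point with a single imaginary frequency of 551i cm-1, and the path runs in one stage. Its reacting atoms form a ring of six atoms, in the endo arrangement. For the carbon-carbon bond, the optimised structure has C5-C4 measuring 2.16 Å at the transition state. The forecast of 2.10 Å for C5-C4 is 0.06 Å shorter than the calculated value and counts as a hit. The carbon-oxygen bond appears in the same structure as C8-O1 measuring 1.88 Å. The forecast of 2.60 Å for C8-O1 is 0.72 Å longer than the calculated value. The finished ring has C5-C4 measuring 1.56 Å at the product end of the path and C8-O1 measuring 1.42 Å.

The energies come next. For these, here the level is ωB97M-V/def2-TZVP//B3LYP-D3(BJ)/def2-SVP in the gas phase, energies are told in electronic energy and a barrier is measured from the separated molecules, save where something else is named. The step as a whole carries a -26.7 kcal/mol reaction energy at ωB97M-V/def2-TZVP//B3LYP-D3(BJ)/def2-SVP in the gas phase, in electronic energy, between the separate, relaxed molecules of the two sides. For the two partners at the saddle point, the 28.3 kcal/mol of electronic energy to distort partner A, the 11.7 kcal/mol of electronic energy to distort partner B and the electronic interaction energy of -23.4 kcal/mol between them add up to the barrier of 16.6 kcal/mol in electronic energy above the separated molecules at B3LYP-D3(BJ)/def2-SVP in the gas phase. Across the levels tried, the barrier in electronic energy above the separated molecules in the gas phase, always with the saddle point and the minima on both sides as optimised at B3LYP-D3(BJ)/def2-SVP, comes to 16.6 kcal/mol at B3LYP-D3(BJ)/def2-SVP, 19.4 kcal/mol at M06-2X/6-31G(d), 15.0 kcal/mol at PBE0-D3(BJ)/def2-SVP, 23.8 kcal/mol at ωB97X-D/6-311+G(d,p) and 23.1 kcal/mol at ωB97M-V/def2-TZVP. The blind forecast of 23.0 kcal/mol for the barrier in electronic energy above the separated molecules at ωB97M-V/def2-TZVP//B3LYP-D3(BJ)/def2-SVP in the gas phase lies 0.1 kcal/mol under the calculated value and counts as a hit.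

What remains is the electronic character of the saddle point and the look of the transition state. On the frontier orbitals, the gap from the HOMO of partner B to the LUMO of partner A at B3LYP-D3(BJ)/def2-SVP, 6.1 eV, is larger than the gap from the HOMO of partner A to the LUMO of partner B at B3LYP-D3(BJ)/def2-SVP, 4.1 eV. For the quantities that describe the bonds and the charge, the charges are IAO charges and the bond orders are of Wiberg's kind, in the IAO basis, at B3LYP-D3(BJ)/def2-SVP. Between the partners, partner A has given up 0.21 e of charge at the transition state, and partner B has taken up 0.21 e of charge at the transition state. The two new bonds stand at a bond order of 0.39 for C5-C4 at the transition state and a bond order of 0.47 for C8-O1. By these bond orders C8-O1 is ahead, so the forecast that it would lag behind C5-C4 does not hold. On average the two forming bonds stand at 45% of their change in bond order. The same structure carries a synchronicity of 0.92 at the transition state. The blind forecast that the transition state would be central holds: this is a central transition state.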